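`[Pd+:5]<-1<-2([c:2]3ccc4[nH]c(cc4c3)C(=O)N3CCCNCC3)(<-[CH2:3]=[CH2:6]1)<-[P:4](CC[P:1]2(c1ccccc1)c1ccccc1)(c1ccccc1)c1ccccc1`

A: Next to Pd5 in `[Pd+:5]<-1<-2([c:2]3ccc4[nH]c(cc4c3)C(=O)N3CCCNCC3)(<-[CH2:3]=[CH2:6]1)<-[P:4](CC[P:1]2(c1ccccc1)c1ccccc1)(c1ccccc1)c1ccccc1>>[Pd+:5]<-1<-2<-3([CH2:6][CH2:3][c:2]42[cH]1c1c(cc4)[nH]c(c1)C(=O)N1CCCNCC1)<-[P:4](c1ccccc1)(CC[P:1]3(c1ccccc1)c1ccccc1)c1ccccc1`. I read an aryl carbon, C2, and ethene through C3 and C6. C2 sits on the benzene ring of an indole, and the pyrrole ring of that indole carries a carbonyl joined to a nitrogen of a diazepane ring.

B: At the start Pd5 holds bis(diphenylphosphino)ethane. The complex is a singly charged cation, treated without a counterion. The source of both energies and geometries is a neural network potential named OrbMol v2.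

A: What type of step do we have here?

B: As drawn, the step is an insertion of an alkene into a bond between cationic palladium and an aryl carbon.

A: Which bonds take part?

B: As drawn, C2-C3 forms, Pd5-C3 breaks and Pd5-C2 loosens.

A: At the end, then, an ethylene chain, C6-C3, joins Pd5 to the aryl ring. How do the groups lie on Pd5?

B: On Pd5, C2 lies opposite P1 at the start and C6 opposite P4 at the end; forms with the ligands rearranged were not examined. The alkene starts in the plane of the other ligands, so no turn from an upright form is in the barrier.

A: What becomes of the aryl ring at the end?

B: The ring that moved stays on Pd5 at the end, side-on through C2 and its neighbour.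

A: Does the rest of the cycle enter?

B: The other steps of the cycle were not computed.

A: Then tell me the forecast.

B: The forecaster had the structures, the type of step, the method and a remark on the start, but no number. The forecaster read a cationic, square-planar metal held by a rigid five-membered chelate, with P1 opposite the aryl carbon C2, and took the aryl bond for labile and the metal for electrophilic. The forecaster reasoned that the alkene, lying beside the aryl group, poised the start for a four-centre migration in which the aryl group moved onto C3 while C6 stayed on the metal as the alkyl carbon. The electron-rich indole ring was thought to help a little, its π cloud staying in contact with the metal during the shift, whereas the distant amide and diazepane ring were taken to matter little unless they folded towards the cation, which touched both ends alike. That led the forecaster to a moderate barrier, in line with cationic chelated systems. Trading a carbon-carbon π bond and a metal-aryl bond for a carbon-carbon σ bond and a metal-alkyl bond looked clearly downhill, yet the loss of the alkene donor left an open site only partly filled by the ring at C2, and the forecaster settled on a moderate exothermicity. At the saddle the forecaster pictured C2-C3 fairly advanced for a four-centre geometry and Pd5-C2 stretched only a little, the aryl carbon staying attached while it migrated.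

A: What did the calculation find for the forming bond and the bonds on Pd5?

B: At the top C2-C3 reads 2.06 Å; it is 2.70 Å at the outset and 1.52 Å at the finish. Pd5-C2 runs from 2.06 Å at the outset to 2.13 Å at the top. Pd5-C3 is 2.30 Å at the outset, 2.30 Å at the top and 2.69 Å at the finish. At the top Pd5-C6 is 2.11 Å, at the finish 2.06 Å. C6-C3 runs from 1.36 Å through 1.42 Å at the top to 1.53 Å.

A: And the phosphorus donors?

B: Pd5-P1 is 2.28 Å at the top, against 2.35 Å at the outset and 2.23 Å at the finish. Pd5-P4 is 2.27 Å at the outset, 2.31 Å at the top and 2.37 Å at the finish.

A: What about the energies?

B: OrbMol v2 was fitted to ωB97M-V/def2-TZVPD; a small network taught at this level on like steps corrected the electronic energies. At the outset the angle P1-Pd5-P4 is 85°, at the top 85°, at the finish 86°. Gas-phase electronic energy is meant, counted from the first minimum. The computation finds a 7.5 kcal/mol barrier. One initial conformer stands behind the barrier. The end lies 20.6 kcal/mol below the start. That leaves a barrier that comes to 28.1 kcal/mol for the way back.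

A: How did the forecast fare?

B: The guess for the barrier, 15.0 kcal/mol, proved 7.5 kcal/mol too high. The guess of -12.0 kcal/mol for end minus start came out 8.6 kcal/mol too high. For C2-C3 at the saddle the forecast was 2.02 Å, 0.04 Å too short. The guess for Pd5-C2 at the transition state, 2.14 Å, was 0.01 Å too long.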